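In `[CH3:7][OH:3]` the carbon C7 carries the hydroxyl oxygen O3 and three hydrogens, and H7 is one of those three; O3 carries H3. In `N#Cc1ccc(C[CH:2]=[O:6])cc1` the aldehyde carbon C2 is double-bonded to O6 and bears one hydrogen and a methylene group. That methylene group stands between C2 and a benzene ring, and the ring carries a cyano group para to it. The reaction as drawn is `[CH3:7][OH:3].N#Cc1ccc(C[CH:2]=[O:6])cc1>>[CH2:7]=[O:3].N#Cc1ccc(C[CH2:2][OH:6])cc1`. H7 passes from C7 to C2, and H3 passes from O3 to O6. H7-C2 and H3-O6 form, while H7-C7 and O3-H3 break. C7-O3 rises to a double bond in `C=O`, and C2-O6 drops to a single bond in `N#Cc1ccc(CCO)cc1`. The step drawn here, read from left to right, is an uncatalysed transfer of two hydrogens from an alcohol to a carbonyl group.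

How should such a step run? The forecaster reasoned that H7 would have to reach a nearly neutral carbonyl carbon at C2 with no metal or acid to polarize it. It thought this arrival would set the height of the barrier. It reasoned that the alcohol would be a poor hydride source and that the overall step would be roughly thermoneutral or slightly uphill. It expected a central transition state from that. The forecaster pictured H7-C7 and H7-C2 as two sides of one motion that should change together. It expected one stage with no intermediate, since the two hydrogen motions would be coupled through the cyclic arrangement.

For the path itself, the level is B3LYP-D3(BJ)/def2-SVP in the gas phase and the energies are given in electronic energy, unless something else is named; a barrier is counted from the complex of the two partners. By bond order is meant the Wiberg bond order in the IAO basis, by charge the IAO charge. Look at H7 between C7 and C2, and at H3 between O3 and O6: at 5% of the stretch of the path in which the bonds change the electronic energy at B3LYP-D3(BJ)/def2-SVP in the gas phase is 11.3 kcal/mol above the complex of the two partners, with H7-C2 at 1.89 Å (bond order 0.06), H3-O6 at 1.63 Å (0.11), H7-C7 at 1.11 Å (0.89), O3-H3 at 0.98 Å (0.77).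

Where does the transition state lie? The transition state comes at 50% of the stretch of the path in which the bonds change. The blind forecast that the transition state would be central holds: the four forming and breaking bonds have made 51% of their change in bond order at the transition state, on average: by that measure (under 40% early, over 60% late) it is central; where it lies on the way, in per cent of the stretch, is another measure.

How high does it stand? The calculation gives a 36.7 kcal/mol barrier in electronic energy above the complex of the two partners at ωB97M-V/def2-TZVP//B3LYP-D3(BJ)/def2-SVP in the gas phase. The path's own figure is a 30.5 kcal/mol barrier in electronic energy above the complex of the two partners at B3LYP-D3(BJ)/def2-SVP in the gas phase. The blind forecast of 40.0 kcal/mol for the barrier in electronic energy above the complex of the two partners at B3LYP-D3(BJ)/def2-SVP in the gas phase was 9.5 kcal/mol too high.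

Concerning the sequence of the bonds, the blind forecast that the two bonds would change together along the path is left without a verdict here.

How many stages does the path run in? The forecast that the path would run in one stage holds: the path runs in one stage.

Now turn to H7 at C2 and H3 at O6: at 95% of the stretch of the path in which the bonds change the electronic energy at B3LYP-D3(BJ)/def2-SVP in the gas phase is 13.3 kcal/mol above the complex of the two partners, with H7-C2 at 1.11 Å (bond order 0.88), H3-O6 at 0.98 Å (0.76), H7-C7 at 1.88 Å (0.06), O3-H3 at 1.61 Å (0.11).

At 95% of that stretch the path is not yet at its end: the energy there lies 11.0 kcal/mol above the minimum at the product end of the path. For the step as drawn, the calculation finds a reaction energy in electronic energy between the minima at the two ends of the path at B3LYP-D3(BJ)/def2-SVP in the gas phase that comes to 2.3 kcal/mol.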